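Notes on this one, for later. The forecaster saw the structures and the bonds that change. It saw no number from the calculation. The reaction as drawn: `COc1cc(O)c2c(=O)cc(-c3ccc(O)cc3)oc2c1[C@@H]1O[C@H](C)[C@@H](O)[C:7]([O:6][CH2:8][CH:3]=[CH2:4])=[CH:9]1>>COc1cc(O)c2c(=O)cc(-c3ccc(O)cc3)oc2c1[C@@H]1O[C@H](C)[C@@H](O)[C:7](=[O:6])[C@H:9]1[CH2:4][CH:3]=[CH2:8]`. As drawn, the step is a Claisen rearrangement of an allyl enol ether.

The six-membered ring holds one oxygen and carries an aryl group, a methyl group and a hydroxyl group. In the reactant, C7 and C9 are ring atoms joined by a double bond, and O6 on C7 carries the allyl group through C8. Between the two sides, C4-C9 forms and C8-O6 breaks. C7-C9 drops to a single bond, and O6-C7 rises to a double bond, so C7 is a ketone carbon in the product. In the allyl part, C3-C8 rises to a double bond and C4-C3 drops to a single bond. The allyl group sits on C9 in the product, bonded through C4.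

The forecaster reasoned that the new carbonyl at C7 would make the step clearly exothermic. It expected bond breaking to run ahead of bond making, and it pictured a loose transition state with the two fragments held at long distances. The forecaster thought the substituted terminus at C9 might lengthen the forming bond a little. The forecaster expected both C8-O6 and C4-C9 to be stretched at the transition state, with C4-C9 the longer. For the barrier the forecaster reasoned from an unactivated parent system. Substitution at C7 and at the neighbouring hydroxyl-bearing carbon should give small help. That help should be offset by lost freedom in the reactant minimum. The forecaster concluded that the barrier would sit close to the parent value.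

Now the calculation. Numbers mean electronic energy, gas phase, with barriers from the minimum at the reactant end of the path, unless said otherwise. Geometries and energies come from OrbMol v2, a neural network potential.

The step comes out with a reaction energy of -12.7 kcal/mol, between the minima at the two ends of the path. The saddle point stands at a barrier of 33.2 kcal/mol. The blind forecast of 30.0 kcal/mol for the barrier lies 3.2 kcal/mol under the calculated value. Only one starting conformer was followed.

Now the structure of the saddle point. Bond orders are Wiberg's, from GFN2-xTB. The ring-side bonds show a C7-C9 bond order of 1.46 at the transition state and an O6-C7 bond order of 1.37. The allyl part shows a C3-C8 bond order of 1.38 and a C4-C3 bond order of 1.55. The two bonds that form and break carry a C4-C9 bond order of 0.32 and a C8-O6 bond order of 0.44.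

Now the lengths. The forming bond shows a C4-C9 distance of 1.55 Å at the product end of the path and a C4-C9 distance of 2.25 Å at the transition state. The forecast of 2.30 Å for C4-C9 is 0.05 Å longer than the calculated value. The breaking bond shows a C8-O6 distance of 1.43 Å at the reactant end of the path and a C8-O6 distance of 1.91 Å at the transition state. The forecast of 2.00 Å for C8-O6 is 0.09 Å longer than the calculated value. The potential learned to reproduce ωB97M-V/def2-TZVPD energies and forces. A fit to DFT on like steps lowered the energy of the saddle point by three tenths of a kcal/mol.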